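Both paths start from the same two molecules, the diazo compound `COc1ccc([CH:7]=[N+:4]=[N-:3])cc1` and the bromoalkyne `C[C:5]#[C:1]Br`. Both join them in the same outline: the diazo carbon C7 and the end nitrogen N3 each take hold of one alkyne carbon, and a five-membered ring closes that holds C7, N4, N3, C1 and C5. Two bonds form on each path, and nothing leaves. The C7-N4 bond drops to a single bond on both paths, and the triple bond between C1 and C5 ends up as the double bond of the ring.

The fork lies in which alkyne carbon goes where. C1 carries the bromine and C5 carries the methyl group. On the bromo-bearing carbon at carbon path, C7-C1 and N3-C5 are the new bonds: `COc1ccc([CH:7]=[N+:4]=[N-:3])cc1.C[C:5]#[C:1]Br>>COc1ccc([C@H:7]2[N:4]=[N:3][C:5](C)=[C:1]2Br)cc1`. The product `COc1ccc([C@H:7]2[N:4]=[N:3][C:5](C)=[C:1]2Br)cc1` has the bromine on the ring carbon bonded to C7, and the methyl group on the ring carbon bonded to N3. On the bromo-bearing carbon at nitrogen path the pairing swaps, and C7-C5 and N3-C1 are the new bonds: `COc1ccc([CH:7]=[N+:4]=[N-:3])cc1.C[C:5]#[C:1]Br>>COc1ccc([C@@H:7]2[N:4]=[N:3][C:1](Br)=[C:5]2C)cc1`. The product `COc1ccc([C@@H:7]2[N:4]=[N:3][C:1](Br)=[C:5]2C)cc1` has the bromine on the ring carbon bonded to N3, and the methyl group on the ring carbon bonded to C7. These are two different building blocks, with the bromine in two different places.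

That leaves a few open questions for anyone planning around this ring. How far apart are the reacting atoms at each transition state? How high is the barrier to each product? And what do the two transition states show when set side by side?

Take the bromo-bearing carbon at carbon path. Here C7 has to reach C1 and N3 has to reach C5, and the reacting atoms form a ring of five atoms at the transition state. The optimised structure has lengths of 2.28 Å for C7-C1 and 2.36 Å for N3-C5 at the transition state of the bromo-bearing carbon at carbon path. On the other path, C7 has to reach C5 and N3 has to reach C1, again with a ring of five reacting atoms. That saddle point has lengths of 2.33 Å for C7-C5 and 2.28 Å for N3-C1 at the transition state of the bromo-bearing carbon at nitrogen path.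

Now the barriers, the numbers a chemist planning this reaction wants. Barriers are counted from the separated molecules; unless something else is named they are given in electronic energy, in the gas phase, at ωB97M-V/def2-TZVP//B3LYP-D3(BJ)/def2-SVP. In the calculation, going from the bromo-bearing carbon at nitrogen path to the bromo-bearing carbon at carbon path lowers the barrier in electronic energy above the separated molecules at ωB97M-V/def2-TZVP//B3LYP-D3(BJ)/def2-SVP in the gas phase by 1.3 kcal/mol, from 16.3 kcal/mol to 15.0 kcal/mol. The bromo-bearing carbon at carbon path is favoured over the bromo-bearing carbon at nitrogen path, of the paths computed.

What do the two transition states look like side by side? Charges are IAO charges and bond orders are Wiberg bond orders in the IAO basis, at B3LYP-D3(BJ)/def2-SVP. As for how far each has come, the transition state is early in both paths. The diazo carbon C7 bonds to the alkyne on both paths. The charge on C7 at the transition state of the bromo-bearing carbon at nitrogen path, -0.13 e, and that at the transition state of the bromo-bearing carbon at carbon path, -0.12 e, are about the same. Next come the other reacting atoms. The bromo-bearing carbon at carbon path shows -0.23 e on C1 at the transition state of the bromo-bearing carbon at carbon path, -0.06 e on C5 and -0.10 e on N3. The bromo-bearing carbon at nitrogen path shows -0.23 e on C1 at the transition state of the bromo-bearing carbon at nitrogen path, -0.06 e on C5 and -0.08 e on N3.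

And how do the two products compare in energy? The reaction energy in electronic energy between the separate, relaxed molecules of the two sides at ωB97M-V/def2-TZVP//B3LYP-D3(BJ)/def2-SVP in the gas phase on the bromo-bearing carbon at nitrogen path, -58.6 kcal/mol, and that on the bromo-bearing carbon at carbon path, -59.2 kcal/mol, are about the same. A second pair of barriers completes the comparison: the barrier in electronic energy above the separated molecules at B3LYP-D3(BJ)/def2-SVP in the gas phase on the bromo-bearing carbon at carbon path, 11.3 kcal/mol, is lower than that on the bromo-bearing carbon at nitrogen path, 13.1 kcal/mol.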